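What is the barrier of the step `C[C:5]1(C)N=C[O:3][CH2:7]1>>C[CH:5](C)/N=C\[O+:3]=[CH-:7]`, and what margin does it give for a further step of its class?

In the reactant, C5 carries two methyl groups and the ring nitrogen, and its neighbour C7 carries the ring oxygen O3 and two hydrogens, one of them H7. A carbon-hydrogen bond forms, a carbon-carbon bond breaks, a carbon-hydrogen bond breaks and a carbon-oxygen single bond becomes a double bond: this step and the other members of its class, steps that start from one molecule, taken from two public data sets and computed anew, share this pattern of bonds. Of a structure only the changing bonds, and which of them have an atom in common, decide on membership; 10 non-hydrogen atoms is the largest member's size.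

The reactant is an uncharged five-membered ring. Besides C5, C7 and O3, the ring holds the nitrogen and a carbon with one hydrogen; that carbon is bonded to O3 and joined to the nitrogen by a double bond. Four bonds are involved. C7-H7 breaks and C5-H7 forms, which moves H7 between the two neighbouring ring carbons. C5-C7 breaks, so the ring opens. C7-O3 rises to a double bond. The bonds C7-H7, C5-C7 and C7-O3 meet at C7, while C5-H7 and C5-C7 meet at C5. At the saddle point, three of the four named atoms form a ring, and the fourth lies outside it. The product is an open chain in which C5 now bears the former H7 and forms an isopropyl group on the nitrogen. C7 bears one hydrogen and a formal negative charge, and O3 bears a formal positive charge.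

Both barriers count from the minimum at the reactant end of the path, at B3LYP-D3(BJ)/def2-SVP, with geometries and harmonic frequencies of that level, as an ideal gas at 298.15 K and 1 atm; in this class one molecule passes through the saddle point. Zero-point energy, thermal enthalpy and entropy all change on the way up; the first two changes, and minus the temperature times the third, make the electronic barrier a free energy of activation. In electronic energy the barrier is 85.2 kcal/mol, in free energy 81.3 kcal/mol: this step's correction comes to -3.9 kcal/mol. In the 199 steps counted for this class the median correction is -4.2 kcal/mol, four in five from -6.1 kcal/mol to -3.2 kcal/mol; this step's correction lies inside that range. The rule to carry over: electronic barrier less 4.2 kcal/mol gives the barrier in free energy, within 1.9 kcal/mol for at least four in five counted steps. Checked on this step itself: 81.0 kcal/mol from the rule, 81.3 kcal/mol from the calculation, a distance of 0.3 kcal/mol, inside the margin.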